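`N/[N:8]=[C:3](/N)C[CH:5]=[C:6]=O`

Which bonds among C3, C5, C6 and N8 have to be made, and which have to drop to a single bond? Read the step as drawn: `N/[N:8]=[C:3](/N)C[CH:5]=[C:6]=O>>N[N:8]1[C:6](=O)[C@@H:5]2C[C@:3]12N`. A class here gathers steps in which the same bonds change; in this step a carbon-carbon bond forms, a carbon-nitrogen bond forms, a carbon-carbon double bond becomes a single bond and a carbon-nitrogen double bond becomes a single bond; its fellow members are steps that start from one molecule, from a public data set, recomputed here. In the steps of one class the same bonds change and the same ones share an atom; the members have at most 9 non-hydrogen atoms.

What are you looking at on the left? One open-chain molecule. At one end sits a ketene unit: C5 is double-bonded to C6, and C6 is double-bonded to oxygen. C5 carries one hydrogen and a methylene group, and that methylene joins C5 to C3. C3 carries an amino group and is double-bonded to N8, and N8 carries a second amino group. Where do the new bonds go? C3-C5 forms, and N8-C6 forms. C5-C6 drops to a single bond, and C3-N8 drops to a single bond. What do you get on the right? Two new rings that share the C3-C5 bond: a three-membered ring closed through the methylene carbon, and a four-membered ring that holds C3, C5, C6 and N8. C6 is now the carbonyl carbon of a ring amide, bonded to N8. N8 bears its amino group beside C3 and C6, C3 bears its amino group, and C5 bears its hydrogen.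

The geometries come from B3LYP-D3(BJ)/def2-SVP; the barriers, electronic energies in the gas phase, count from the minimum at the reactant end of the path. The barrier of this step: 35.4 kcal/mol at M06-2X/def2-TZVP; 34.5 kcal/mol at ωB97M-V/def2-TZVP; the move, -0.9 kcal/mol. The class's own record, 91 steps computed alike: a median move of -1.3 kcal/mol, eight of ten from -2.8 kcal/mol to +0.5 kcal/mol: this step lies inside that span. Here the allowance outweighs the class's median move, -1.3 kcal/mol; the barrier at ωB97M-V/def2-TZVP of a next step computed alike is estimated by its barrier at M06-2X/def2-TZVP with the class's median added, give or take 1.8 kcal/mol: in the class itself that held for eight of ten or more of the steps. With nothing added this step's barriers at M06-2X/def2-TZVP and at ωB97M-V/def2-TZVP lie 0.9 kcal/mol apart; adding the median gives 34.1 kcal/mol and leaves 0.4 kcal/mol: within the allowance. This step belongs to the 91 steps counted.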